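`C[C:3](O)=[O:9].[H]/N=[CH:5]/[N:2](N)N`

C3-N2 forms. O9-C5 forms. N2-C5 breaks. That is my list, and I write it down before anything else.

I start from `C[C:3](O)=[O:9]` and `[H]/N=[CH:5]/[N:2](N)N`. C3 is the carbonyl carbon of the acid and O9 is its doubly bonded oxygen. N2 carries two amino groups and is joined to C5, the carbon of the imine. In the product `[H]/N=[CH:5]/[O:9][C@:3](C)(O)[N:2](N)N` the oxygen O9 stands between C5 and C3, and N2 sits on C3. C3-O9 drops to a single bond. So the acid's carbonyl group has gone in between N2 and C5.

Now the saddle point. The reacting atoms are C3, O9, C5 and N2. At the saddle point they form a ring of four atoms.

I need an energy, and I fix the convention beforehand: barriers are counted from the separated molecules; unless something else is named they are given in electronic energy, in the gas phase, at B3LYP-D3(BJ)/def2-SVP. That level also supplied every structure, the saddle point and the minima on both sides of it. All other levels are single points on those structures.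

What do I want to know? How high is the barrier at the geometry's own level? What does each other level make of it? How much belongs to the dispersion term?

I begin at home, and the climb comes out as a 44.5 kcal/mol barrier in electronic energy above the separated molecules at B3LYP-D3(BJ)/def2-SVP in the gas phase. With the dispersion term left off, I get a 51.7 kcal/mol barrier in electronic energy above the separated molecules at B3LYP/def2-SVP//B3LYP-D3(BJ)/def2-SVP in the gas phase. I move on to the next name and find a 44.6 kcal/mol barrier in electronic energy above the separated molecules at M06-2X/def2-TZVP//B3LYP-D3(BJ)/def2-SVP in the gas phase. One name remains, and there I find a 44.4 kcal/mol barrier in electronic energy above the separated molecules at ωB97M-V/def2-TZVP//B3LYP-D3(BJ)/def2-SVP in the gas phase.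

Now the shifts, in the same order. As for dispersion, at B3LYP-D3(BJ)/def2-SVP, in electronic energy, the D3(BJ) dispersion term lowers the barrier, counted from the separated molecules, by 7.2 kcal/mol. Next, in electronic energy in the gas phase, the change from B3LYP-D3(BJ)/def2-SVP to M06-2X/def2-TZVP//B3LYP-D3(BJ)/def2-SVP moves the barrier, counted from the separated molecules, by 0.1 kcal/mol, which counts as about the same. And then, in electronic energy in the gas phase, the change from B3LYP-D3(BJ)/def2-SVP to ωB97M-V/def2-TZVP//B3LYP-D3(BJ)/def2-SVP moves the barrier, counted from the separated molecules, by 0.1 kcal/mol, which counts as about the same.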